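A: How high is the barrier in this step?

B: Let us read the drawing first. `[Pd+:6](<-[OH:3][B-:4](O)([c:2]1ccc(F)cc1)O)(<-[P:1](C1CCCCC1)(C1CCCCC1)C1CCCCC1)[c:5]1sc2nc(O)c(-c3ccccc3)c(c2c1C)O>>[Pd:6]([c:5]1c(C)c2c(c(-c3ccccc3)c(O)nc2s1)O)([c:2]1ccc(cc1)F)(<-[OH:3][B:4](O)O)<-[P:1](C1CCCCC1)(C1CCCCC1)C1CCCCC1`

A: Which group moves?

B: The step is an aryl transfer from boron to palladium (a transmetalation). The aryl group is the fluorophenyl ring attached through C2, with fluorine across that ring from C2. B4 also carries hydroxy groups and O3, and O3 gives both its electrons to Pd6.

A: Where do the geometries come from?

B: Both geometries and energies are those of a neural network potential named OrbMol v2.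

A: What else sits on Pd6?

B: C5 belongs to a thiophene ring, next to its sulfur, and that ring is fused to a pyridine ring. A methyl group sits on the thiophene ring, while phenyl and hydroxy groups sit on the pyridine ring. The phosphine is tricyclohexylphosphine, bound through P1.

A: How much of the coupling was computed?

B: Only this step of the coupling was computed, starting from the bound boronate.

A: Does C2 already touch the metal at the start?

B: The drawing leaves it out, but C2 bridges B4 and Pd6 from the start. Pd6-C2 goes from 2.35 Å through 2.13 Å at the saddle to 2.03 Å.

A: And on the boron side?

B: C2-B4 runs from 1.65 Å at the start to 2.02 Å at the saddle point. At the start B4-O3 is 1.56 Å, at the transition state 1.48 Å, at the end 1.40 Å. The bond Pd6-C2 is completed, and C2-B4 is lost.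

A: How are the groups arranged around Pd6?

B: At the saddle point C2 stands opposite P1, and O3 opposite C5. The angle C5-Pd6-O3 reads 166° at the saddle, against 168° at the start and 171° at the end. At the start the angle C5-Pd6-C2 is 103°, at the saddle point 90°, at the end 84°. Pd6-C5 is 1.97 Å at all three points. At the start Pd6-P1 is 2.27 Å, at the saddle point 2.33 Å, at the end 2.42 Å.

A: What stands behind these distances?

B: The potential was trained to match ωB97M-V with def2-TZVPD.

A: Then back to my question: how high is the barrier?

B: Counting starts at the starting minimum, in gas-phase electronic energy. The path crosses a saddle point 11.4 kcal/mol above the start. The path started from a single initial conformer. The second minimum sits 6.4 kcal/mol below the first. That leaves 17.8 kcal/mol for the reverse step.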